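`[CoH:1]<-1(<-[C-]#[O+])(<-[C-:3]#[O+])(<-[C-]#[O+])<-[CH2:4]=[CH:5]1C[C@H](c1ccc(OCCCN2CCCCC2)cc1)O`

Both sides of this step keep the same tail: C5 carries a chain to a secondary alcohol, and the alcohol carbon holds an aryl ring with a piperidine-tipped ether on it. Co1 also stays bonded to C4 the whole way. Okay, here is the step: `[CoH:1]<-1(<-[C-]#[O+])(<-[C-:3]#[O+])(<-[C-]#[O+])<-[CH2:4]=[CH:5]1C[C@H](c1ccc(OCCCN2CCCCC2)cc1)O>>[Co:1]([CH2:4][CH2:5]C[C@H](c1ccc(cc1)OCCCN1CCCCC1)O)(<-[C-]#[O+])(<-[C-:3]#[O+])<-[C-]#[O+]`.

What happens here is a hydride shift from cobalt to the inner carbon of a bound alkene. The ligands of Co1 at the start include three carbon monoxide ligands. Reading the start, H1 sits on Co1, and the alkene C4-C5 is held side-on by the metal. C5-H1 forms, and Co1-H1 and Co1-C5 pass into an agostic contact. The alkene starts lined up with the bond from Co1 to H1.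

OrbMol v2 (a neural network potential) provided energies and structures; OrbMol v2 was fitted to ωB97M-V/def2-TZVPD, and a small network trained at that level on like steps corrected energies and geometries alike.

Now, what does the drawing leave open? First, where does C3 stand on the metal as the hydrogen moves? On Co1, C3 starts opposite H1, and at the end it stands beside H1. Second, does the metal keep any hold on the new bond? At the end H1 and C5 are held by Co1 in an agostic contact, which the drawing does not show. Third, which spin state applies? All three points were treated as singlets. And what else got tried? Forms with the ligands rearranged were not computed. No other reactive group of the molecule was tested.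

On to the shapes. How far has H1 travelled at the transition state? C5-H1 is 1.64 Å in the transition state and 1.17 Å in the second minimum. Co1-H1 measures 1.49 Å at the saddle point, against 1.48 Å in the first minimum and 1.73 Å in the second minimum. What about the metal and the inner carbon? Co1-C5 runs from 2.24 Å through 2.15 Å in the transition structure to 2.23 Å. And the old alkene, does it end up as a single bond? At the saddle point C5-C4 reads 1.40 Å; it is 1.36 Å in the first minimum and 1.50 Å in the second minimum. Next, the other contacts on the metal. Co1-C4 moves from 2.08 Å at the transition state to 1.96 Å in the second minimum. In the first minimum Co1-C3 is 1.80 Å, at the saddle point 1.78 Å, in the second minimum 1.78 Å. Which angles frame the hop? At the saddle point the angle C4-Co1-H1 comes to 88°, and the angle Co1-H1-C5 is 87° in the transition state.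

Last, how tall is the hill, and which way does the energy go? The measure is gas-phase electronic energy, from the starting form. Going forward, H1 crosses a 2.3 kcal/mol barrier. The barrier belongs to one initial conformer. The second minimum sits 5.1 kcal/mol below the first, and from there the complex faces a barrier of 7.4 kcal/mol for the way back. How much weight can these figures carry? One barrier of the step, forward or back, is near the method's error. Note to self for the hydrogen: zero-point energy is left out of the electronic energies, and a hydrogen moves in this step. The calculation did not choose which carbon ends on cobalt; the drawing set it.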